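Let us start with what the board shows, the isobutyl case as drawn: `CC(C)CC[S:5][O:2][CH2:3][C:7]#[CH:4]>>CC(C)CC[S@@:5]([CH:4]=[C:7]=[CH2:3])=[O:2]`. Reading along the chain, S5 carries O2 and a methylene, O2 carries C3, and C3 carries the alkyne carbons C7 and C4. As drawn, C4-S5 forms and C3-O2 breaks, while O2-S5 and C7-C3 each rise to a double bond and C4-C7 drops from a triple to a double bond. At the transition state the reacting atoms form a ring of five atoms.

Now we draw the partner next to it: `[CH:4]#[C:7][CH2:3][O:2][S:5]Cc1cccc(C(F)(F)F)c1`. The same S5, O2, C3, C7 and C4 are there, and the same methylene on S5. What differs stands one atom beyond S5: on that methylene one member has the isobutyl group and the other the 3-(trifluoromethyl)phenyl ring. The changed group touches no reacting atom, and the methylene stands between it and S5.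

Before any numbers, we have a blind forecast to hear. The forecaster pictured S5 taking on positive charge as it acquires its third bond. It reasoned that a saturated alkyl chain would release density toward that sulfur. The forecaster argued that the aryl ring and its trifluoromethyl group would drain density from sulfur. It expected a small effect because the methylene would insulate sulfur from the group. The forecaster concluded that the isobutyl member would have the lower barrier by a small gap.

What follows is electronic energy at ωB97M-V/def2-TZVP on geometries from B3LYP-D3(BJ)/def2-SVP in the gas phase wherever nothing else is named, with each barrier counted from the reactant at its lowest located minimum. The ordering of the pair: the blind forecast that the isobutyl member would have the lower barrier holds: the barrier in electronic energy above the reactant at its lowest located minimum at ωB97M-V/def2-TZVP//B3LYP-D3(BJ)/def2-SVP in the gas phase for the isobutyl member, 22.7 kcal/mol, is lower than that for the 3-(trifluoromethyl)phenyl member, 24.2 kcal/mol. The blind forecast of 1.5 kcal/mol for the gap by which the isobutyl member would lie below the other, both barriers taken in electronic energy above the reactant at its lowest located minimum at ωB97M-V/def2-TZVP//B3LYP-D3(BJ)/def2-SVP in the gas phase, came out exactly right, which counts as a hit. Across the pair, the barrier in electronic energy above the reactant at its lowest located minimum at ωB97M-V/def2-TZVP//B3LYP-D3(BJ)/def2-SVP in the gas phase of the isobutyl member lies 1.5 kcal/mol below that of the 3-(trifluoromethyl)phenyl member.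

We turn to the two saddle points and look at each one in its own right. Our yardstick for how far a bond has come needs a word: bond orders are Wiberg bond orders in the IAO basis, at B3LYP-D3(BJ)/def2-SVP. The varied group stands on the methylene at S5. The bond to ask about now is the new one at that sulfur, C4-S5. What distance does it show at each saddle point? C4-S5 at the transition state of the 3-(trifluoromethyl)phenyl member, 2.36 Å, is longer than that bond at the transition state of the isobutyl member, 2.28 Å. How far has it come in bond order? The share of its change in bond order that C4-S5 has made at the transition state of the isobutyl member, 52%, is larger than that at the transition state of the 3-(trifluoromethyl)phenyl member, 44%.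

We walk round the ring to the carbon-oxygen bond that breaks, C3-O2. For this bond, the two members are about the same in the C3-O2 distance and the share of its change in bond order that C3-O2 has made, all at the transition state. Now we set the two bonds against each other inside each member. C4-S5 and C3-O2 are about equally far along at the transition state of the isobutyl member, and at the transition state of the 3-(trifluoromethyl)phenyl member, C3-O2 and C4-S5 are about equally far along. Where does each saddle point stand on the path? The transition state is central in both members. Where does the step end? The reaction energy in electronic energy between the separate, relaxed molecules of the two sides at ωB97M-V/def2-TZVP//B3LYP-D3(BJ)/def2-SVP in the gas phase for the 3-(trifluoromethyl)phenyl member, -4.9 kcal/mol, and that for the isobutyl member, -4.7 kcal/mol, are about the same. We have one further pair of barriers for the board. The barrier in electronic energy above the reactant at its lowest located minimum at B3LYP-D3(BJ)/def2-SVP in the gas phase for the 3-(trifluoromethyl)phenyl member, 22.0 kcal/mol, and that for the isobutyl member, 21.7 kcal/mol, are about the same.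

Does the barrier go along with the C4-S5 distance at the transition state in this pair?

In this pair the lower barrier in electronic energy above the reactant at its lowest located minimum at ωB97M-V/def2-TZVP//B3LYP-D3(BJ)/def2-SVP in the gas phase goes with the shorter C4-S5 distance at the transition state.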